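Let us start at the reactant end, with both partners still as drawn. On the left of the board we have `[CH2:3]=[N+:7]=[N-:6]`, three atoms in a row: the methylene carbon C3, the central nitrogen N7 with its formal positive charge, and the terminal nitrogen N6 with the formal negative charge. On the right we have `CC(=O)N(C)[C:5](C)=[CH2:1]`. Its alkene runs from the methylene carbon C1 to C5, and C5 carries both a methyl group and the nitrogen of the N-methylacetamide group.

Now the product, `CC(=O)N(C)[C@@:5]1(C)[CH2:3][N:7]=[N:6][CH2:1]1`. It holds a ring of five atoms, and we can walk round it: C5, C3, N7, N6, C1 and back to C5. Reading the two drawings against each other, C3-C5 forms and N6-C1 forms. In the drawings C5-C1 drops to a single bond, and so does C3-N7. The formal charges on the two nitrogens are gone in the product. The substituted carbon C5 ends up bonded to the carbon end of the three-atom partner, and the methylene carbon C1 to its nitrogen end.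

That leaves us with questions that the drawings do not answer. How high is the top of the path? Where on the path does the transition state lie? How long are the two new bonds there? And do C3-C5 and N6-C1 change together or one after the other?

Two conventions go on the board, so that we all read the same thing. For the energies, unless something else is named, an energy here is an electronic energy at B3LYP-D3(BJ)/def2-SVP in the gas phase, and a barrier is counted from the complex of the two partners. For the bonds, the bond orders are of Wiberg's kind, in the IAO basis.

Now we walk along the path from the reactant side, keeping our eyes on the two contacts that close the ring, carbon to carbon at one side and nitrogen to carbon at the other. We stop at the saddle point, where the reacting atoms form a ring of five atoms: 44% into the stretch of the path in which the bonds change, the electronic energy at B3LYP-D3(BJ)/def2-SVP in the gas phase stands at 23.5 kcal/mol above the complex of the two partners; C3-C5 is 2.27 Å long (bond order 0.36), N6-C1 is 2.18 Å long (0.36).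

That stop also settles the height of the path. The computed climb is a barrier in electronic energy above the complex of the two partners at B3LYP-D3(BJ)/def2-SVP in the gas phase that comes to 23.5 kcal/mol. On the same geometries, the second level yields a barrier in electronic energy above the complex of the two partners at ωB97M-V/def2-TZVP//B3LYP-D3(BJ)/def2-SVP in the gas phase that comes to 25.8 kcal/mol.

We go on toward the product side. What we look at next is again the same pair of contacts, their lengths and their bond orders, and the energy that goes with them. In the calculation, 73% into the stretch of the path in which the bonds change, the electronic energy at B3LYP-D3(BJ)/def2-SVP in the gas phase stands at 11.2 kcal/mol above the complex of the two partners; C3-C5 is 1.93 Å long (bond order 0.75), N6-C1 is 1.89 Å long (0.74).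

One question is still open on the board, the one about the order of the two ring-closing bonds. As for that, along the path C3-C5 and N6-C1 change together.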